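Let us start with what is drawn. In `C[C:5]#[N+:9][O-:2]` a methyl group sits on C5, and C5 is tied through N9, which bears the formal positive charge, to O2, which bears the negative one. In `C[C:6](F)=[CH2:1]` C6 holds a methyl group and a fluorine, while C1 is a bare methylene end. In the product `C[C:5]1=[N:9][O:2][CH2:1][C@@:6]1(C)F` C5-C6 forms and O2-C1 forms, so a ring closes, C5-N9 drops to a double bond, and C6-C1 drops to a single bond. At the saddle point the reacting atoms form a ring of five.

How high is the climb to that saddle point? And which number do we mean when we say "the barrier"?

We need a convention before anything goes on the board: barriers are counted from the separated molecules; unless something else is named they are given in electronic energy, in the gas phase, at ωB97M-V/def2-TZVP//B3LYP-D3(BJ)/def2-SVP. For our step the calculation finds a barrier of 19.7 kcal/mol in electronic energy above the separated molecules at ωB97M-V/def2-TZVP//B3LYP-D3(BJ)/def2-SVP in the gas phase.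

Now we change the kind of energy, one rung at a time. Zero-point energy is the vibrational energy that a molecule keeps even in its ground vibrational state. With it included we write down a barrier of 20.6 kcal/mol in electronic energy with zero-point energy above the separated molecules at ωB97M-V/def2-TZVP//B3LYP-D3(BJ)/def2-SVP in the gas phase. The next rung is a barrier of 19.9 kcal/mol in enthalpy above the separated molecules at ωB97M-V/def2-TZVP//B3LYP-D3(BJ)/def2-SVP in the gas phase. What happens at the free energy? Here going from electronic energy to free energy (harmonic, 1 atm) at B3LYP-D3(BJ)/def2-SVP in the gas phase raises the barrier, counted from the separated molecules, by 12.5 kcal/mol. On our main line that rung stands as a barrier of 32.3 kcal/mol in free energy (harmonic, 1 atm) above the separated molecules at ωB97M-V/def2-TZVP//B3LYP-D3(BJ)/def2-SVP in the gas phase. Treating the low modes differently, we get a barrier of 32.4 kcal/mol in free energy (low modes after Grimme, 1 atm) above the separated molecules at ωB97M-V/def2-TZVP//B3LYP-D3(BJ)/def2-SVP in the gas phase. Changing the standard state as well, we arrive at a barrier of 30.5 kcal/mol in free energy (low modes after Grimme, 1 M) above the separated molecules at ωB97M-V/def2-TZVP//B3LYP-D3(BJ)/def2-SVP in the gas phase.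

Next we keep the geometries and swap the level. Side by side, the barrier in electronic energy above the separated molecules in the gas phase, always with the saddle point and the minima on both sides as optimised at B3LYP-D3(BJ)/def2-SVP, comes to 15.2 kcal/mol at B3LYP-D3(BJ)/def2-SVP, 18.6 kcal/mol at M06-2X/6-31G(d), 22.7 kcal/mol at M06-2X/def2-TZVP, 20.0 kcal/mol at ωB97X-D/6-311+G(d,p) and 19.7 kcal/mol at ωB97M-V/def2-TZVP. Against the geometry's own level, going from B3LYP-D3(BJ)/def2-SVP to M06-2X/6-31G(d)//B3LYP-D3(BJ)/def2-SVP, in electronic energy in the gas phase, raises the barrier, counted from the separated molecules, by 3.4 kcal/mol. With the same functional on another basis, going from B3LYP-D3(BJ)/def2-SVP to M06-2X/def2-TZVP//B3LYP-D3(BJ)/def2-SVP, in electronic energy in the gas phase, raises the barrier, counted from the separated molecules, by 7.5 kcal/mol. Likewise, going from B3LYP-D3(BJ)/def2-SVP to ωB97X-D/6-311+G(d,p)//B3LYP-D3(BJ)/def2-SVP, in electronic energy in the gas phase, raises the barrier, counted from the separated molecules, by 4.8 kcal/mol.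

The medium comes at the end. For acetonitrile, going from the gas phase to a conductor-like polarizable continuum model of acetonitrile at B3LYP-D3(BJ)/def2-SVP, in electronic energy, raises the barrier, counted from the separated molecules, by 2.0 kcal/mol, and going from the gas phase to the SMD (solvation model based on density) continuum model of acetonitrile at B3LYP-D3(BJ)/def2-SVP, in electronic energy, raises the barrier, counted from the separated molecules, by 1.7 kcal/mol. For toluene, going from the gas phase to a conductor-like polarizable continuum model of toluene at B3LYP-D3(BJ)/def2-SVP, in electronic energy, raises the barrier, counted from the separated molecules, by 1.1 kcal/mol, and going from the gas phase to the SMD (solvation model based on density) continuum model of toluene at B3LYP-D3(BJ)/def2-SVP, in electronic energy, raises the barrier, counted from the separated molecules, by 1.5 kcal/mol.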